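Start with the groups on and beside the reacting atoms, in the reaction as drawn: `[H]/[N:1]=[C:9](\C)[CH:7](C)[CH:5](N)[NH2:6]>>C/[C:9]([NH2:1])=[CH:7]\C.[H]/[N:6]=[CH:5]/N`. The class of this step gathers steps that start from one molecule, drawn from a public data set and recomputed alike, in each of which, as here, a hydrogen-nitrogen bond forms, a carbon-carbon bond breaks, a hydrogen-nitrogen bond breaks, a carbon-carbon single bond becomes a double bond, a carbon-nitrogen single bond becomes a double bond and a carbon-nitrogen double bond becomes a single bond. For the class it counts which bonds change and which of them share an atom, nothing else in the molecule; no member has more than 10 non-hydrogen atoms.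

The reactant is an open chain with an imine at one end and two nitrogens on the carbon at the other. C9 carries a methyl group and is double-bonded to N1, which bears a single hydrogen. C7, the neighbouring carbon, carries a methyl group and one hydrogen, and it links C9 to C5. C5 bears one hydrogen, an unlabelled amino group and N6, an amino nitrogen with two hydrogens, one of them H6. In the step, H6 passes from one nitrogen to the other: the H6-N6 bond breaks and the N1-H6 bond forms. The C7-C5 bond breaks as well, and the chain parts into two molecules. At the saddle point, N1, C9, C7, C5, N6 and H6 form a ring of six atoms. In the larger product, C9-C7 is a new double bond and C9-N1 has dropped to a single bond, which leaves C9 bearing an amino group with two hydrogens on N1. In the smaller product, C5-N6 is a new double bond, N6 bears one hydrogen, and C5 keeps its hydrogen and its amino group.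

Electronic energies in the gas phase, barriers from the minimum at the reactant end of the path; both levels on geometries from B3LYP-D3(BJ)/def2-SVP. At B3LYP-D3(BJ)/def2-SVP this step's barrier is 25.0 kcal/mol, at ωB97M-V/def2-TZVP 34.0 kcal/mol: a move by +9.0 kcal/mol. The 46 steps of its class computed alike show +7.7 kcal/mol in the median for that change, eight of ten between +5.1 kcal/mol and +9.6 kcal/mol: this step lies inside that span. A next step of this class computed alike: its barrier at B3LYP-D3(BJ)/def2-SVP plus the class's median, give or take 2.6 kcal/mol, is what to expect at ωB97M-V/def2-TZVP: it held in eight of ten or more of these steps. Left as it stands, this step's 25.0 kcal/mol at B3LYP-D3(BJ)/def2-SVP lies 9.0 kcal/mol from its barrier at ωB97M-V/def2-TZVP; adding the median gives 32.7 kcal/mol and leaves 1.3 kcal/mol: within the allowance. This step is itself among the 46 steps counted.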